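`O=[C:8]1[CH2:3][C:1](c2ccc(F)cc2)=[C:7](C(F)(F)F)[CH2:6][O:9]1`

The bonds that have to be broken are C3-C8 and C6-O9, both in the ring of the reactant, in the reaction as drawn: `O=[C:8]1[CH2:3][C:1](c2ccc(F)cc2)=[C:7](C(F)(F)F)[CH2:6][O:9]1>>O=[C:8]=[O:9].Fc1ccc([C:1](=[CH2:3])[C:7](C(F)(F)F)=[CH2:6])cc1`. No bond has to be made between atoms that are apart in the reactant; the remaining changes are changes of order between atoms already joined.

The reactant `O=[C:8]1[CH2:3][C:1](c2ccc(F)cc2)=[C:7](C(F)(F)F)[CH2:6][O:9]1` is a six-membered ring of five carbons and one oxygen. Going round it, O9 is joined to the carbonyl carbon C8, C8 to the methylene carbon C3, C3 to C1, C1 by a double bond to C7, C7 to the methylene carbon C6, and C6 back to O9. C1 bears the fluorophenyl group and C7 the trifluoromethyl group. Cutting C3-C8 and C6-O9 divides this ring into two fragments: one of three atoms, C8 with its two oxygens, and one holding the four carbons C3, C1, C7 and C6 with their substituents. The three-atom fragment is carbon dioxide, `O=[C:8]=[O:9]`, and the other is the diene `[CH2:3]=[C:1]([C:7](=[CH2:6])C(F)(F)F)c1ccc(F)cc1`. In the drawn products C3-C1 rises to a double bond, C7-C6 rises to a double bond, O9-C8 rises to a double bond, and C1-C7 drops to a single bond. The ring has six bonds, and each of the six is on this list.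

The step drawn here, read from left to right, is a retro-hetero-Diels-Alder loss of carbon dioxide from a 3,6-dihydro-2-pyranone to a diene.

The drawings leave three matters open. Where along the path does the transition state lie? How high is the barrier? And do C3-C8 and C6-O9 break together, or one after the other?

For the path that follows, unless something else is named, an energy here is an electronic energy at B3LYP-D3(BJ)/def2-SVP in the gas phase, and a barrier is counted from the minimum at the reactant end of the path. Charges are IAO charges and bond orders are Wiberg bond orders in the IAO basis. The two distances to read are C3-C8, between a methylene carbon and the carbonyl carbon, and C6-O9, between the other methylene carbon and the ring oxygen, each with its bond order beside it. At 3% of the stretch of the path in which the bonds change the electronic energy at B3LYP-D3(BJ)/def2-SVP in the gas phase is 12.3 kcal/mol above the minimum at the reactant end of the path, with C3-C8 at 1.53 Å (bond order 0.93), C6-O9 at 1.60 Å (0.84).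

The next place to look at is the saddle point, with the same two atom pairs in view. At 53% of that stretch the energy is 37.2 kcal/mol, with C3-C8 at 1.75 Å (bond order 0.63), C6-O9 at 2.21 Å (0.26). At 53% of that stretch the path is not yet at its end: the energy there lies 39.8 kcal/mol above the minimum at the product end of the path. The step has a reaction energy of -2.6 kcal/mol in electronic energy between the minima at the two ends of the path at B3LYP-D3(BJ)/def2-SVP in the gas phase.

Which place on the path, then, is the transition state? The transition state comes at 53% of the stretch of the path in which the bonds change, and judged by how far the bond changes have come, the transition state is central.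

How high is that saddle point? The climb comes out as a barrier of 37.2 kcal/mol in electronic energy above the minimum at the reactant end of the path at B3LYP-D3(BJ)/def2-SVP in the gas phase. Beside it stands a barrier of 43.3 kcal/mol in electronic energy above the minimum at the reactant end of the path at ωB97M-V/def2-TZVP//B3LYP-D3(BJ)/def2-SVP in the gas phase.

What remains is the sequence of the two ring bonds that break. C6-O9 reaches half of its change at 38% of the stretch of the path in which the bonds change, and C3-C8 reaches half of its change at 62% of that stretch. At the saddle point, C6-O9 is further along than C3-C8 at the transition state. Along the path the bonds change in one stage, and along the path C6-O9 changes before C3-C8.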